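`C/[N+:9]([CH2-:7])=[CH:3]\C.CS[C:2]#[C:8]C>>CS[C:2]1=[C:8](C)[CH2:7][N:9](C)[C@H:3]1C`

`C/[N+:9]([CH2-:7])=[CH:3]\C.CO[C:2]#[C:8]C>>CO[C:2]1=[C:8](C)[CH2:7][N:9](C)[C@H:3]1C`

One class holds both reactions shown: taken from left to right as drawn, either one is a 1,3-dipolar cycloaddition of an azomethine ylide to an alkyne.

The methylthio member and the methoxy member share one left-hand partner, the azomethine ylide: a chain of C7, N9 and C3, with a methylene end at C7, a methyl group on N9 and a methyl group on C3. As drawn, N9 carries a positive charge, C7 carries a negative charge, and N9 is double-bonded to C3. The other partner on the left-hand side of each member is an alkyne, with C2 triple-bonded to C8 and a methyl group on C8. On the right-hand side of each member stands one molecule, a five-membered ring of C2, C8, C7, N9 and C3, with no formal charges. Two new bonds close that ring: C3-C2 forms and C7-C8 forms. C3-N9 drops to a single bond, and C2-C8 drops to a double bond. The one changed group is the substituent on C2: a methylthio group, joined through sulfur, in the methylthio member, and a methoxy group, joined through oxygen, in the methoxy member. On both sides of each reaction that group stands directly on C2, an atom whose bonds change.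

Gas phase and electronic energy are common to the four reaction energies; right-hand side less left-hand side, taken between the separate, relaxed molecules of the two sides: that is either member's reaction energy; the same structures, those optimised at B3LYP-D3(BJ)/def2-SVP, are used at both levels; a difference of 1.0 kcal/mol or less is too close to call; above that, the lower reaction energy is the more negative or less positive one.

The methylthio member's reaction energy at B3LYP-D3(BJ)/def2-SVP amounts to -89.2 kcal/mol, the methoxy member's to -94.6 kcal/mol; the methoxy member's reaction energy is the lower of the two, by 5.4 kcal/mol.

The methylthio member has a reaction energy of -81.6 kcal/mol at B3LYP-D3(BJ)/def2-TZVP, the methoxy member one of -87.8 kcal/mol: the methoxy member is lower in reaction energy by 6.2 kcal/mol.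

Run the methoxy member's reaction forwards and the methylthio member's backwards, on paper: the energy of that exchange is the methoxy member's reaction energy less the methylthio member's.

The methylthio member's reaction energy shifts by +7.6 kcal/mol between B3LYP-D3(BJ)/def2-SVP and B3LYP-D3(BJ)/def2-TZVP; the methoxy member's shifts by +6.8 kcal/mol: the difference goes from -5.4 kcal/mol to -6.2 kcal/mol, a change of 0.8 kcal/mol.

Within the class (545 counted pairs from 374 reactions), 0.5 kcal/mol is the median size of a difference's change, 7.3 kcal/mol that of a reaction energy's shift; in eight pairs out of ten the change is 0.9 kcal/mol or less; ranking is possible at B3LYP-D3(BJ)/def2-SVP for 468 pairs: at B3LYP-D3(BJ)/def2-TZVP the ranking comes out the same in 448, opposite in none, too close to call in 20; that count includes this pair.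

In the case of one more pair from this class, estimate the difference at B3LYP-D3(BJ)/def2-TZVP by the one at B3LYP-D3(BJ)/def2-SVP; eight times out of ten the two lie within 0.9 kcal/mol; of the 468 ranked pairs the ranking survives in 448; single reaction energies are shifted at least twice as much, 7.3 kcal/mol against 0.5 kcal/mol in the median; agreement between the two settings is counted; the accuracy of either level is a separate matter.

The rule, applied to this pair, misses by 0.8 kcal/mol, within the 0.9 kcal/mol allowed; the methoxy member stays the lower member, at B3LYP-D3(BJ)/def2-SVP and at B3LYP-D3(BJ)/def2-TZVP.

How often such an estimate holds was counted on some computed cases of the class; for further cases it may hold less often.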